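`c1ccc([N-:9][N+:1]#[CH:2])cc1.COB(OC)[C:4]#[CH:5]`

Five atoms make up the ring in which the bonds change: C2, N1 and N9 from one reactant, C4 and C5 from the other. Read round the ring, the atoms stand as C2, N1, N9, C5, C4, and back to C2. The reaction as drawn is `c1ccc([N-:9][N+:1]#[CH:2])cc1.COB(OC)[C:4]#[CH:5]>>COB(OC)[c:4]1[cH:2][n:1][n:9](-c2ccccc2)[cH:5]1`.

On one side, N9 carries the phenyl group and a formal negative charge, N1 carries a formal positive charge, and C2 carries one hydrogen. On the other side, C4 carries the boron with its two methoxy groups, and C5 carries one hydrogen. All of these substituents stay where they are in the product: the phenyl group on N9, the boron on C4, a hydrogen on each of C2 and C5. The formal charges are gone in the product as drawn.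

What the drawing demands is plain: two bonds form, C2-C4 and N9-C5. C2-N1 and C4-C5 are drawn as triple bonds in the reactants, and in the product they are ring bonds, as is N1-N9.

The step drawn here, read from left to right, is a 1,3-dipolar cycloaddition of a nitrile imine to an alkyne.

The path carries energies and bond orders, and both need their terms. Unless something else is named, an energy here is an electronic energy at B3LYP-D3(BJ)/def2-SVP in the gas phase, and a barrier is counted from the complex of the two partners. Bond orders are Wiberg bond orders in the IAO basis.

The atoms to watch are the two pairs that have to meet, C2 with C4 and N9 with C5. How far apart do they stand at the reactant side of the stretch? 2% into the stretch of the path in which the bonds change, the electronic energy at B3LYP-D3(BJ)/def2-SVP in the gas phase stands at 8.4 kcal/mol above the complex of the two partners; C2-C4 is 2.69 Å long (bond order 0.06), N9-C5 is 2.53 Å long (0.08).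

Where on the way to C2-C4 and N9-C5 does the transition state lie? The transition state is reached at 25% of the stretch of the path in which the bonds change.

How high does the barrier to C2-C4 and N9-C5 come out? The calculation gives a barrier above the complex of the two partners, in electronic energy at B3LYP-D3(BJ)/def2-SVP in the gas phase that comes to 11.8 kcal/mol. Beside it stands a barrier above the complex of the two partners, in electronic energy at ωB97M-V/def2-TZVP//B3LYP-D3(BJ)/def2-SVP in the gas phase that comes to 12.8 kcal/mol.

How far have the bond changes around the ring of C2, N1, N9, C5 and C4 come there? Judged by how far the bond changes have come at the transition state, 17% on average (under 40% early, over 60% late), the transition state is early; the per cent of the stretch says where it lies on the way, which is another measure. Along the path the bonds change in one stage.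

What lengths and bond orders do C2-C4 and N9-C5 reach toward the close of the stretch? 97% into the stretch of the path in which the bonds change, the electronic energy at B3LYP-D3(BJ)/def2-SVP in the gas phase stands at 70.7 kcal/mol below the complex of the two partners; C2-C4 is 1.44 Å long (bond order 1.22), N9-C5 is 1.43 Å long (1.18).

From the point at 97% of that stretch the energy has 26.1 kcal/mol yet to fall to the minimum at the product end of the path. The step has a -96.8 kcal/mol reaction energy between the minima at the two ends of the path, in electronic energy at B3LYP-D3(BJ)/def2-SVP in the gas phase.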